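`[N-:9]=[N+:2]=[O:5].CC[C:1]1=[CH:3]CCCC1`

Let me start you on the drawing, with what sits on each atom that is going to react. The alkene is built on a ring of six carbons. One end of its double bond, C1, carries an ethyl group and a ring methylene, and it has no hydrogen of its own. The other end, C3, carries one hydrogen and a ring methylene. Now take the second molecule, a chain of three atoms: N9 at one end, N2 in the middle, O5 at the other end, with a double bond on either side of N2. Here is the whole reaction as drawn, and take a moment to find each label in it: `[N-:9]=[N+:2]=[O:5].CC[C:1]1=[CH:3]CCCC1>>CC[C@:1]12CCCC[C@H:3]1[N:9]=[N:2][O:5]2`.

The step drawn here, read from left to right, is a 1,3-dipolar cycloaddition of nitrous oxide to an alkene.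

We are about to talk about bonds, and one convention comes in here: by bond order is meant the Wiberg bond order in the IAO basis, by charge the IAO charge.

Go to the right-hand side of the drawing. O5 is now bonded to C1, and N9 to C3, so two bonds form: O5-C1 and N9-C3. You can also read off that C1-C3 drops to a single bond, and that O5-N2 drops to a single bond. The ethyl group stays on C1, and the hydrogen stays on C3. The product holds a ring of five atoms that shares one edge with the ring of six carbons.

Before we walk along the path, you need the ground rule for every energy that is coming: unless something else is named, barriers are counted from the complex of the two partners and given in electronic energy, in the gas phase, at B3LYP-D3(BJ)/def2-SVP.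

Now go along the path from the reactant end. The atoms to watch are O5 and C1, and N9 and C3. In the calculation, at 27% of the stretch of the path in which the bonds change, the electronic energy at B3LYP-D3(BJ)/def2-SVP in the gas phase is 25.9 kcal/mol above the complex of the two partners, with O5-C1 at 2.26 Å (bond order 0.17), N9-C3 at 2.18 Å (0.25).

Where does the transition state lie? The transition state comes at 44% of the stretch of the path in which the bonds change.

How far have the bond changes come there? Judged by how far the bond changes have come at the transition state, 40% on average (under 40% early, over 60% late), the transition state is central; the per cent of the stretch says where it lies on the way, which is another measure.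

And how high is that saddle point? The calculation finds a barrier of 28.2 kcal/mol at B3LYP-D3(BJ)/def2-SVP in the gas phase, in electronic energy, above the complex of the two partners, set beside a barrier of 32.3 kcal/mol at ωB97M-V/def2-TZVP//B3LYP-D3(BJ)/def2-SVP in the gas phase, in electronic energy, above the complex of the two partners.

Along the path the bonds change in one stage.

Now step over the saddle point and look again at O5 with C1 and at N9 with C3. The computed path has it that at 75% of the stretch of the path in which the bonds change, the electronic energy at B3LYP-D3(BJ)/def2-SVP in the gas phase is 17.4 kcal/mol above the complex of the two partners, with O5-C1 at 1.84 Å (bond order 0.61), N9-C3 at 1.68 Å (0.82).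

From the point at 75% of that stretch the energy has 19.9 kcal/mol yet to fall to the minimum at the product end of the path.

For the whole step the calculation gives a reaction energy of -2.5 kcal/mol at B3LYP-D3(BJ)/def2-SVP in the gas phase, in electronic energy, between the minima at the two ends of the path.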